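Which bonds change in `c1coc([C:7]2=[CH:3][CH2:8][N:9]=[N:5][CH2:2]2)n1>>c1coc([C:7]([CH:3]=[CH2:8])=[CH2:2])n1.[N:5]#[N:9]`, and what stands on each side of the arrow?

Two bonds have to break, C2-N5 and C8-N9. As drawn, from left to right, this step is a retro-Diels-Alder loss of dinitrogen from a 3,6-dihydropyridazine to a diene. The left side holds one molecule, `[CH:3]1=[C:7](c2ncco2)[CH2:2][N:5]=[N:9][CH2:8]1`, a six-membered ring that runs C7, C3, C8, N9, N5, C2 and back to C7. Its two double bonds are C7-C3 and N9-N5. The right side holds two molecules. One is dinitrogen, `[N:5]#[N:9]`, made of N5 and N9 alone. The other is the diene `[CH2:8]=[CH:3][C:7](=[CH2:2])c1ncco1`, an open chain of four carbons in the order C2, C7, C3, C8. No pair of atoms that starts unconnected ends up bonded. N9-N5 rises to a triple bond. C2-C7 and C3-C8 each rise to a double bond, and C7-C3 drops to a single bond. Now to what the reacting atoms carry. C2 and C8 are each a methylene carbon, bonded to a ring nitrogen on the left and standing as a chain end on the right. C3 bears one hydrogen, and C7 bears an oxazole ring, joined through the carbon between that ring's oxygen and nitrogen.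

Both levels are run on one set of geometries, from B3LYP-D3(BJ)/def2-SVP; electronic energies in the gas phase are used throughout; by reaction energy is meant the difference between the separate, relaxed molecules of the two sides. For this step the calculation gives a reaction energy of -34.3 kcal/mol at M06-2X/def2-TZVP and of -33.6 kcal/mol at ωB97M-V/def2-TZVP; that is a shift of +0.7 kcal/mol. Among the 345 steps counted for this class, the shift has its median at +1.1 kcal/mol; +0.6 kcal/mol to +1.8 kcal/mol holds eight of ten; this step is among those counted and lies inside that span. Given a further step of the class, the reaction energy at ωB97M-V/def2-TZVP is estimated as the one at M06-2X/def2-TZVP plus 1.1 kcal/mol, give or take 0.7 kcal/mol, as far as that span reaches from the median; what the margin covers is the shift's spread among the counted steps, not the error of either level. Applied to this step, the rule turns -34.3 kcal/mol into -33.2 kcal/mol (plus 1.1 kcal/mol); the calculation at ωB97M-V/def2-TZVP has -33.6 kcal/mol; the difference, 0.4 kcal/mol, is inside the margin.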